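Let us put the ring on the board and begin where the forecaster began. The forecaster thought of a cheletropic extrusion on seeing `C[C@@H:7]1[C@H:8](C)[S:1]1(=O)=O`. What anyone can read off the drawing is this: a three-membered ring made of S1, C7 and C8, each carbon carrying one methyl group and one hydrogen, the sulfur carrying two oxygens. On the product side we have `C/[CH:7]=[CH:8]\C` and `O=[S:1]=O`. C7-S1 breaks, C8-S1 breaks, and C7-C8 rises to a double bond.

Now the reasoning toward the guesses. The forecaster reasoned that the two methyl-bearing carbons are chemically equivalent, so that neither sulfur bond should break much in front of the other. It expected a nearly synchronous departure of the sulfur fragment, with at most a small asymmetry between the two lengths. On the energy side, the forecaster argued that the opening of the small ring, the release of a very stable small molecule and the new pi bond should all push the reaction forward. The methyl groups were expected to help somewhat. Still, the forecaster judged that cutting two covalent bonds to sulfur at once, in a bent arrangement, should cost real energy, so that the barrier would be anything but trivial. For the geometry, it expected both carbon-sulfur bonds to be stretched substantially at the saddle point but not yet severed. As to the place of the saddle point, the forecaster reasoned that the bond stretching needed to release the ring would put it near the middle of the path, and its guess was central.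

We turn to the calculation, and we start with geometry. The ring begins with C7-S1 measuring 1.78 Å at the reactant end of the path and C8-S1 measuring 1.78 Å. The optimised structure of the saddle point has C7-S1 measuring 2.08 Å at the transition state. On this bond, the forecast of 2.25 Å for C7-S1 came out 0.17 Å too long. Its partner on the other carbon comes out as C8-S1 measuring 1.91 Å. The forecast of 2.35 Å for C8-S1 came out 0.44 Å too long.

How high is the climb to that structure? A word on conventions before we write an energy on the board: barriers are counted from the minimum at the reactant end of the path; unless something else is named they are given in electronic energy, in the gas phase, at ωB97M-V/def2-TZVP//B3LYP-D3(BJ)/def2-SVP. For the extrusion the calculation finds a barrier in electronic energy above the minimum at the reactant end of the path at ωB97M-V/def2-TZVP//B3LYP-D3(BJ)/def2-SVP in the gas phase that comes to 28.7 kcal/mol. For the height, then, the blind forecast of 33.0 kcal/mol for the barrier in electronic energy above the minimum at the reactant end of the path at ωB97M-V/def2-TZVP//B3LYP-D3(BJ)/def2-SVP in the gas phase came out 4.3 kcal/mol too high. Across the whole step we have a reaction energy in electronic energy between the minima at the two ends of the path at ωB97M-V/def2-TZVP//B3LYP-D3(BJ)/def2-SVP in the gas phase that comes to -20.7 kcal/mol, and the path has a single stage.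

What remains is how far the bonding has come at the top. One more convention: by bond order is meant the Wiberg bond order in the IAO basis, by charge the IAO charge, at B3LYP-D3(BJ)/def2-SVP. At the saddle point C7-S1 has made 28% of its change in bond order at the transition state, and C8-S1 has made 18% of its change in bond order. The carbon-carbon bond appears as C7-C8 with a bond order of 1.09. Over the pair, the two breaking bonds have made 23% of their change in bond order on average. Where the saddle point sits on the path is our final question, and here the blind forecast that the transition state would be central does not hold: the transition state is early.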